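The reactant `[NH2:6][C:7](=[O:8])[C@@H:1](O)[CH:9]=O` carries three groups on one carbon. C1 bears a hydroxy group, the aldehyde carbon C9 and the amide carbon C7. C7 in turn holds the carbonyl oxygen O8 and the amino nitrogen N6. With labels the reactant is `O=[CH:9][C@H:1](O)[C:7](=[O:8])[NH2:6]`, and the whole step is `O=[CH:9][C@H:1](O)[C:7](=[O:8])[NH2:6]>>O[CH:1]=[C:7]=[O:8].O=[CH:9][NH2:6]`. The products are the hydroxy-substituted ketene `[O:8]=[C:7]=[CH:1]O` and formamide `[NH2:6][CH:9]=O`. Three bonds change partners: N6-C9 forms, C1-C9 breaks, and C7-N6 breaks. The reacting atoms N6, C7, C1 and C9 form a ring of four atoms at the transition state.

From the structures the forecaster reasoned that a transfer through four centres should be costly, since it thought the orbitals at the nitrogen and the two carbons would overlap poorly in such a ring. It reasoned that the amide nitrogen would be bound firmly to C7 and would be a reluctant nucleophile toward C9, so the cost should go up further. The forecaster judged the products to be less stable than the reactant, and it concluded that the transition state would be late. For the sequence, the forecaster pictured the nitrogen lone pair reaching for the aldehyde carbon while the amide bond would stay largely intact. Only then would the two breaking bonds lengthen, so the path was expected to run in two recognisable stages.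

The path is now followed from the reactant end. Two conventions apply throughout: unless something else is named, an energy here is an electronic energy at B3LYP-D3(BJ)/def2-SVP in the gas phase, and a barrier is counted from the minimum at the reactant end of the path, and bond orders are Wiberg bond orders in the IAO basis. On the climb the thing to look at is the distance between nitrogen and aldehyde carbon, set beside the two bonds that must go: at 24% of the stretch of the path in which the bonds change the electronic energy at B3LYP-D3(BJ)/def2-SVP in the gas phase is 44.4 kcal/mol above the minimum at the reactant end of the path, with N6-C9 at 1.91 Å (bond order 0.34), C1-C9 at 1.75 Å (0.77), C7-N6 at 1.45 Å (0.96).

Where does the top of the path lie? In the calculation the transition state lies at 46% of the stretch of the path in which the bonds change. The climb to that point is a barrier in electronic energy above the minimum at the reactant end of the path at B3LYP-D3(BJ)/def2-SVP in the gas phase that comes to 59.9 kcal/mol. A single-point energy on the same geometries yields a barrier in electronic energy above the minimum at the reactant end of the path at ωB97M-V/def2-TZVP//B3LYP-D3(BJ)/def2-SVP in the gas phase that comes to 63.1 kcal/mol. As to the height, the blind forecast of 62.0 kcal/mol for the barrier in electronic energy above the minimum at the reactant end of the path at B3LYP-D3(BJ)/def2-SVP in the gas phase was 2.1 kcal/mol too high. On the location of the saddle point, the blind forecast that the transition state would be late does not hold: judged by how far the bond changes have come, the transition state is central.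

Beyond the top, the question is what remains of the four-membered ring, and in particular of the link between nitrogen and the amide carbon: at 76% of the stretch of the path in which the bonds change the electronic energy at B3LYP-D3(BJ)/def2-SVP in the gas phase is 51.6 kcal/mol above the minimum at the reactant end of the path, with N6-C9 at 1.43 Å (bond order 1.02), C1-C9 at 2.64 Å (0.08), C7-N6 at 1.89 Å (0.37).

Do the bonds change one after the other? For the two bonds at the aldehyde carbon the calculation finds that along the path N6-C9 and C1-C9 change together. The midpoints of change locate each bond on the path: N6-C9 is half changed at 41% of the stretch of the path in which the bonds change, and C1-C9 is half changed at 42% of that stretch. For the amide bond, C7-N6 is half changed at 59% of that stretch. Turning to the sequence of nitrogen's two bonds: the blind forecast that N6-C9 would change before C7-N6 along the path has the numbers leaning in its favour: they put N6-C9 ahead, though not by enough on every measure for a firm call. The forecast that the path would run in two stages does not hold: the path runs in one stage.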